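Read as drawn, `C[C:7](C)=[CH:2][CH:6]=[O:5].c1coc([CH:4]=[CH2:9])c1>>C[C:7]1(C)[CH:2]=[CH:6][O:5][CH2:9][C@H:4]1c1ccco1` puts two methyl groups on C7, the outer carbon of the alkene in the aldehyde, with C2 between it and C6, the aldehyde carbon that bears O5. On the other partner, C4 carries the furan ring and C9 is a bare methylene end. C7-C4 forms and O5-C9 forms, closing a ring of six atoms in the product. C2-C6 rises to a double bond, C7-C2 drops to a single bond, C6-O5 drops to a single bond and C4-C9 drops to a single bond.

As drawn, from left to right, this step is a hetero-Diels-Alder reaction of a heterodiene with an alkene.

From these structures one would expect the aldehyde to act as an acceptor and the furan ring to push electrons into the vinyl group, which should suit the pairing. The forecaster reasoned that the two methyl groups should encumber bond formation at C7. The forecaster argued that the heterodiene would pay for adopting an s-cis conformation. The furyl group should also lose some conjugation with the vinyl group as C4 pyramidalizes. These costs were thought to raise the barrier above that of a simple pairing. For the overall energy, the forecaster reasoned that trading pi bonds for sigma bonds and a new enol ether pi bond should release energy. The strong carbonyl pi bond should give back part of that gain, and the lost furan conjugation and the new quaternary centre should trim it further.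

What follows is electronic energy at ωB97M-V/def2-TZVP on geometries from B3LYP-D3(BJ)/def2-SVP in the gas phase, with each barrier counted from the separated molecules, wherever nothing else is named. The calculation arrives at a 27.3 kcal/mol barrier at ωB97M-V/def2-TZVP//B3LYP-D3(BJ)/def2-SVP in the gas phase, in electronic energy, above the separated molecules. The blind forecast of 24.0 kcal/mol for the barrier in electronic energy above the separated molecules at ωB97M-V/def2-TZVP//B3LYP-D3(BJ)/def2-SVP in the gas phase proved 3.3 kcal/mol too low.

That figure is one of several for the same saddle point. Zero-point energy enters next, with a 29.3 kcal/mol barrier at ωB97M-V/def2-TZVP//B3LYP-D3(BJ)/def2-SVP in the gas phase, in electronic energy with zero-point energy, above the separated molecules. Enthalpy brings a 28.2 kcal/mol barrier at ωB97M-V/def2-TZVP//B3LYP-D3(BJ)/def2-SVP in the gas phase, in enthalpy, above the separated molecules. The step to free energy yields a 43.6 kcal/mol barrier at ωB97M-V/def2-TZVP//B3LYP-D3(BJ)/def2-SVP in the gas phase, in free energy (harmonic, 1 atm), above the separated molecules. Treating the low modes differently gives a 43.9 kcal/mol barrier at ωB97M-V/def2-TZVP//B3LYP-D3(BJ)/def2-SVP in the gas phase, in free energy (low modes after Grimme, 1 atm), above the separated molecules. The standard state of a free energy for dissolved species is the reference concentration of every species, by convention unit molarity in place of unit pressure. Referred to that state, the two free energies appear as a 41.7 kcal/mol barrier at ωB97M-V/def2-TZVP//B3LYP-D3(BJ)/def2-SVP in the gas phase, in free energy (harmonic, 1 M), above the separated molecules and as a 42.1 kcal/mol barrier at ωB97M-V/def2-TZVP//B3LYP-D3(BJ)/def2-SVP in the gas phase, in free energy (low modes after Grimme, 1 M), above the separated molecules.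

Every one of these counts begins at the separated molecules. The two partners also form a complex, and that minimum offers a second starting point, with a 32.6 kcal/mol barrier at ωB97M-V/def2-TZVP//B3LYP-D3(BJ)/def2-SVP in the gas phase, in electronic energy, above the complex of the two partners. From the same complex, the free-energy count stands at a 38.4 kcal/mol barrier at ωB97M-V/def2-TZVP//B3LYP-D3(BJ)/def2-SVP in the gas phase, in free energy (harmonic, 1 atm), above the complex of the two partners. Counted from the complex of the two partners the barrier in electronic energy at B3LYP-D3(BJ)/def2-SVP in the gas phase is 6.8 kcal/mol higher than counted from the separated molecules. Keep basis-set superposition in mind: with a double-zeta basis, partners that sit close use each other's basis functions, so the complex and the saddle point both come out a few kcal/mol too low relative to the separated molecules.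

The path ends with a reaction energy of -19.0 kcal/mol at ωB97M-V/def2-TZVP//B3LYP-D3(BJ)/def2-SVP in the gas phase, in electronic energy, between the minima at the two ends of the path. The geometry method has a reaction energy of -13.7 kcal/mol at B3LYP-D3(BJ)/def2-SVP in the gas phase, in electronic energy, between the minima at the two ends of the path. The two sides have a reaction energy of -26.3 kcal/mol at ωB97M-V/def2-TZVP//B3LYP-D3(BJ)/def2-SVP in the gas phase, in electronic energy, between the separate, relaxed molecules of the two sides. The blind forecast of -20.0 kcal/mol for the reaction energy in electronic energy between the separate, relaxed molecules of the two sides at ωB97M-V/def2-TZVP//B3LYP-D3(BJ)/def2-SVP in the gas phase proved 6.3 kcal/mol too high.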